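Let us begin at the board with what the forecaster could see: the two structures, the bonds that change, the level and the medium. What it could not see was any number of the calculation. So we draw the two molecules side by side and look at them the same way.

As drawn, from left to right, this step is a [2+2] cycloaddition of two ketenes to a 4-alkylidene beta-lactone (the diketene type).

Partner A is `[O:2]=[C:6]=CCl`, which bears O2 and C6, and partner B is `O=[C:3]=[CH:7]C(F)(F)F`, which bears C3 and C7. Now we read the drawing atom by atom. In partner A, C6 is the central carbon of the ketene unit and carries O2, while the chlorine stands on the carbon next to C6. In partner B, C3 is the central carbon and C7 is the terminal carbon, which carries the trifluoromethyl group and a hydrogen. Partner A brings a carbon-oxygen double bond to the new ring, and partner B brings a carbon-carbon double bond. Two new bonds form, C7-C6 and C3-O2, while C7-C3 and C6-O2 each drop to a single bond. The product is drawn with a four-membered ring, and the chlorine-bearing carbon stands outside that ring, doubly bonded to it. O2 ends up as the ring oxygen between C3 and C6, and C3 keeps its own carbonyl oxygen.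

Now the forecaster's reasoning, told briefly. The forecaster reasoned that C7 should be the nucleophilic site and C6 the electrophilic one. It reasoned that C7-C6 should build up first, and that O2 should swing toward C3 only later. The forecaster thought that the trifluoromethyl group should raise the barrier by pulling density from C7, and that the chlorine should partly compensate by making C6 more electrophilic. The forecaster expected an entropic price for two small molecules joining into one. Its estimate of the barrier should rest on these effects. At the saddle point the forecaster expected C7-C6 to have closed in and C3-O2 to be still wide open. The forecaster concluded that the transition state would be early, since C7-C6 alone should be substantially formed and the ketene frameworks should still be largely linear.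

We turn now to the calculation. The level is ωB97M-V/def2-TZVP//B3LYP-D3(BJ)/def2-SVP in the gas phase and the energies are given in free energy (low modes after Grimme, 1 M), unless something else is named; a barrier is counted from the separated molecules. The saddle point on this path has a single imaginary frequency of 308i cm-1. For its height we start with a barrier of 19.0 kcal/mol in electronic energy above the separated molecules at B3LYP-D3(BJ)/def2-SVP in the gas phase. Next comes a barrier of 34.1 kcal/mol in free energy (low modes after Grimme, 1 M) above the separated molecules at ωB97M-V/def2-TZVP//B3LYP-D3(BJ)/def2-SVP in the gas phase. The blind forecast of 28.0 kcal/mol for the barrier in free energy (low modes after Grimme, 1 M) above the separated molecules at ωB97M-V/def2-TZVP//B3LYP-D3(BJ)/def2-SVP in the gas phase came out 6.1 kcal/mol too low. Across the whole step we write down a reaction energy of -15.8 kcal/mol in free energy (low modes after Grimme, 1 M) between the separate, relaxed molecules of the two sides at ωB97M-V/def2-TZVP//B3LYP-D3(BJ)/def2-SVP in the gas phase.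

Let us pull the two partners apart at the saddle point and ask what each one pays for its shape. The electronic distortion energy of partner A at B3LYP-D3(BJ)/def2-SVP in the gas phase, 25.4 kcal/mol, is larger than that of partner B, 12.3 kcal/mol. Bringing the two distorted shapes back into contact, we find an electronic interaction energy of -18.6 kcal/mol between the two distorted partners at the transition state at B3LYP-D3(BJ)/def2-SVP in the gas phase. The frontier orbitals of the separated partners go on the board next. The gap from the HOMO of partner B to the LUMO of partner A at B3LYP-D3(BJ)/def2-SVP, 5.5 eV, is larger than the gap from the HOMO of partner A to the LUMO of partner B at B3LYP-D3(BJ)/def2-SVP, 4.5 eV.

Now the geometry of the saddle point, one forming bond at a time. The optimised structure has a C7-C6 distance of 1.69 Å at the transition state. The forecast of 2.10 Å for C7-C6 came out 0.41 Å too long. The other forming bond comes in with a C3-O2 distance of 2.43 Å. The forecast of 2.45 Å for C3-O2 came out 0.02 Å too long, which counts as a hit. For scale, the path ends with a C7-C6 distance of 1.51 Å at the product end of the path and a C3-O2 distance of 1.39 Å.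

How far has the electronic change gone at this point? Bond orders are Wiberg bond orders in the IAO basis and charges are IAO charges, at B3LYP-D3(BJ)/def2-SVP. Take the charges on two atoms, each beside its starting value. We set O2 with a charge of -0.25 e at the reactant end of the path beside O2 with a charge of -0.50 e at the transition state. On the carbon side we set C7 with a charge of -0.42 e at the reactant end of the path beside C7 with a charge of -0.26 e at the transition state. Then the bonds themselves. On the board go a C7-C6 bond order of 0.67 and a C3-O2 bond order of 0.14. The two bonds drawn double in the partners, C7-C3 and C6-O2, stand at a C7-C3 bond order of 1.18 and a C6-O2 bond order of 1.49. As a share of the whole journey, C7-C6 has made 68% of its change in bond order. For the other new bond, C3-O2 has made 14% of its change in bond order. On average the two forming bonds stand at 41% of their change in bond order. The blind forecast that the transition state would be early does not hold: the saddle point is central.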